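Start with what the forecaster could see, and what it could not. It had the two drawn molecules, the list of bonds that change, the level and the medium. It had no length, no energy and no bond order from any calculation. You are in the same position for the next minute, so look at the drawings with me.

Partner A is `[CH2-:1]/[N+:6](C)=[CH:7]\c1ccccc1`, which bears C1, N6 and C7, and partner B is `[CH:2]#[C:3]C(F)(F)F`, which bears C2 and C3. In partner A the nitrogen N6 carries a methyl group and a formal positive charge, C1 is a methylene end with a formal negative charge, and C7 bears the phenyl group. In partner B the carbon C3 carries the trifluoromethyl group, and C2 is the terminal carbon with one hydrogen. What has to happen? C7-C3 forms and C1-C2 forms. The product `CN1CC=C(C(F)(F)F)[C@H]1c1ccccc1` is a five-membered ring that holds the nitrogen and one carbon-carbon double bond.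

Now the reasoning from the drawings alone. The forecaster reasoned that the ylide would be a strong nucleophile with a high-lying filled orbital. It thought that the trifluoromethyl group should make the alkyne a good acceptor, so that the frontier gap should be small and the barrier low. The forecaster expected the cost of bending the linear alkyne and of disturbing the ylide's conjugation to keep that barrier from vanishing. On the lengths, the forecaster argued that the nucleophilic orbital should weigh heaviest on the unsubstituted C1. It reasoned that the accepting orbital should weigh heaviest on the terminal C2. C1-C2 was therefore expected to be considerably the shorter contact at the transition state, and C7-C3 was expected to stay long, since there the phenyl-bearing carbon would meet the carbon with the trifluoromethyl group. Finally, the forecaster reasoned that the reaction should release much energy, because two strong single bonds would come from a high-energy dipole, so that the transition state should lie early on the path.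

That is all the drawings allow. What does the optimised saddle point look like? The reacting atoms form a ring of five atoms. On the side of the phenyl group you find a C7-C3 distance of 2.66 Å at the transition state. For this contact, the forecast of 2.55 Å for C7-C3 came out 0.11 Å too short, which counts as a hit. On the methylene side the structure has a C1-C2 distance of 2.52 Å. The forecast of 2.20 Å for C1-C2 came out 0.32 Å too short. For scale, the same two contacts end with a C7-C3 distance of 1.52 Å at the product end of the path and a C1-C2 distance of 1.50 Å.

How far have the bonds come by then? A word on the bookkeeping: the bond orders are of Wiberg's kind, in the IAO basis and the charges are IAO charges, at B3LYP-D3(BJ)/def2-SVP. On that count, C7-C3 has covered 11% of the way to its product bond order at the transition state, and C1-C2 has covered 16% of the way to its product bond order. The alkyne bond keeps a C3-C2 bond order of 2.66. Charge has moved as well: partner A has given up 0.17 e of charge at the transition state. Where on the path does that place the saddle point? The blind forecast that the transition state would be early holds: this is an early transition state.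

Before any energy, you need the convention: the level is ωB97M-V/def2-TZVP//B3LYP-D3(BJ)/def2-SVP in the gas phase and the energies are given in electronic energy, unless something else is named; a barrier is counted from the separated molecules. Look at the orbitals of the two partners, where the calculation finds a gap of 4.0 eV from the HOMO of partner A to the LUMO of partner B at B3LYP-D3(BJ)/def2-SVP. In the opposite direction, the gap from the HOMO of partner B to the LUMO of partner A at B3LYP-D3(BJ)/def2-SVP, 7.9 eV, is larger than the gap from the HOMO of partner A to the LUMO of partner B at B3LYP-D3(BJ)/def2-SVP, 4.0 eV. What does it cost to bring each molecule into its shape at the saddle point? Here the electronic distortion energy of partner B at B3LYP-D3(BJ)/def2-SVP in the gas phase, 5.7 kcal/mol, is larger than that of partner A, 3.5 kcal/mol. Against these two costs stands an electronic interaction energy of -15.8 kcal/mol between the two distorted partners at the transition state at B3LYP-D3(BJ)/def2-SVP in the gas phase. The end of the path lies at a reaction energy of -93.8 kcal/mol in electronic energy between the separate, relaxed molecules of the two sides at ωB97M-V/def2-TZVP//B3LYP-D3(BJ)/def2-SVP in the gas phase.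

And how high is the saddle point itself? At the level of the geometry you get a barrier of -6.5 kcal/mol in electronic energy above the separated molecules at B3LYP-D3(BJ)/def2-SVP in the gas phase. The refined energy yields a barrier of -3.7 kcal/mol in electronic energy above the separated molecules at ωB97M-V/def2-TZVP//B3LYP-D3(BJ)/def2-SVP in the gas phase. Set against that number, the blind forecast of 11.0 kcal/mol for the barrier in electronic energy above the separated molecules at ωB97M-V/def2-TZVP//B3LYP-D3(BJ)/def2-SVP in the gas phase came out 14.7 kcal/mol too high.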